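As drawn, the two carbons of the ring double bond in `COC(=O)[C:9]1=[CH:2]CCC1=O` carry different groups. C9 bears a methyl ester and is also bonded to the ring ketone carbon, so it has no hydrogen; C2 bears one hydrogen and is bonded to a ring methylene. The ring is five-membered: C9, C2, two methylene carbons in a row, and the ketone carbon, which closes back onto C9. The partner, `[O-:1][N+:7]#[C:6]Br`, is a three-atom chain with a bromine at its carbon end. C6 bears the bromine and is triply bonded to N7, which carries a formal positive charge; N7 is bonded to O1, which carries a formal negative charge.

The reaction joins the two ends of this chain to the two carbons of the ring double bond. C6-C2 forms between the bromine-bearing carbon and the hydrogen-bearing carbon, and O1-C9 forms between the charged oxygen and the ester-bearing carbon. In the same step, C6-N7 drops from a triple to a double bond and C2-C9 drops to a single bond, and the formal charges on N7 and O1 are gone.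

The whole change is written `Br[C:6]#[N+:7][O-:1].COC(=O)[C:9]1=[CH:2]CCC1=O>>COC(=O)[C@@:9]12C(=O)CC[C@@H:2]1[C:6](Br)=[N:7][O:1]2`. The product, `COC(=O)[C@:9]12[O:1][N:7]=[C:6](Br)[C@H:2]1CCC2=O`, contains a new five-membered ring, running C9, C2, C6, N7, O1, fused to the carbocycle at C2 and C9. Each group can be followed into it. The bromine stays on C6, now a carbon doubly bonded to nitrogen. The hydrogen stays on C2, a ring-fusion carbon. The methyl ester stays on C9, the other ring-fusion carbon, whose four neighbours are O1, the ester carbon, the ketone carbon and C2. The ketone remains next to C9, and the two methylene carbons remain between it and C2. Both ring-fusion carbons are drawn with a defined configuration.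

31 reactions that we have computed ourselves make up a card of this reaction's class: each, as drawn, a 1,3-dipolar cycloaddition of a nitrile oxide to an alkene, each with a path that joins its two ends; all of them pair a nitrile oxide with a cyclic enone, and have 13 to 17 non-hydrogen atoms in all. The level is ωB97M-V/def2-TZVP//B3LYP-D3(BJ)/def2-SVP in the gas phase, the energies are electronic, and a barrier counts from the separated molecules. The card's barriers have a median of 11.9 kcal/mol; eight of ten lie between 7.8 kcal/mol and 14.8 kcal/mol. The card's test on itself: each member is left out in turn and given the median of the others; the mean absolute error is 2.2 kcal/mol, and 58% of the estimates lie within two kcal/mol. Made without this reaction, the estimate is 11.9 kcal/mol. Computed for this reaction itself, the barrier is 9.0 kcal/mol. Among the card's barriers this one lies inside the span that holds eight of ten. The estimate is 2.9 kcal/mol too high; this miss is larger than the card's mean error, 2.2 kcal/mol. At the saddle point, C6-C2 measures 2.10 Å to 2.29 Å in eight of ten of the card's reactions, 2.20 Å by the card's estimate and 2.15 Å in the calculation; O1-C9 measures 2.11 Å to 2.58 Å in eight of ten of the card's reactions, 2.36 Å by the card's estimate and 2.45 Å in the calculation. By how far its bonds have changed, this is an early transition state.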